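Bonds to sort out in `COC(=O)c1ccc(/[C:8]([CH3:1])=[CH:2]/[C:9](C)=[O:7])cc1>>COC(=O)c1ccc([C:8](=[CH2:1])/[CH:2]=[C:9](/C)[OH:7])cc1`: H1-O7 has to form and H1-C1 has to break. As drawn, from left to right, this step is a [1,5] sigmatropic shift of hydrogen from a methyl group, cis to the carbonyl group, to the oxygen of an enone or enal, giving a dienol. The reactant, `COC(=O)c1ccc(/[C:8]([CH3:1])=[CH:2]/[C:9](C)=[O:7])cc1`, is an enone with a benzene ring on its alkene carbon C8. That ring carries a methyl ester para to C8. C1 is the methyl carbon on C8 and holds H1 along with two further hydrogens. C8 is double-bonded to C2, which carries one hydrogen and is single-bonded to the carbonyl carbon C9. On that double bond the drawing puts the benzene ring trans to C9. O7 is the carbonyl oxygen, and C9 also carries an unlabelled methyl group. The product, `[CH2:1]=[C:8](/[CH:2]=[C:9](/C)[OH:7])c1ccc(C(=O)OC)cc1`, is a dienol in which the former H1 sits on O7 as the hydrogen of a hydroxyl group. C1-C8 rises to a double bond, which leaves C1 as a methylene end with two hydrogens. C8-C2 drops to a single bond. C2-C9 rises to a double bond. C9-O7 drops to a single bond. Across the new C2-C9 double bond the drawing puts O7 cis to C8 and the unlabelled methyl group trans to it. Geometries, harmonic frequencies and energies are all computed at B3LYP-D3(BJ)/def2-SVP in the gas phase; both reaction energies are taken between the reactant and the product, each at its lowest located minimum, the reactant side's energy being taken off the product side's; in this class one molecule becomes another; each species counts as an ideal gas at 1 atm, 298.15 K. In electronic energy the reaction energy is 9.8 kcal/mol, in free energy 11.2 kcal/mol: this step's correction comes to +1.4 kcal/mol. The entropy term alone comes to +1.1 kcal/mol: as many molecules leave as entered, and what changes is mostly vibration; the rest of the correction, +0.3 kcal/mol, is zero-point energy and thermal enthalpy. For the 14,077 computed steps of whatever class in which one molecule becomes another, the largest with 26 non-hydrogen atoms, the middle one of the corrections is 0.0 kcal/mol; four in five stay between -1.7 kcal/mol and +2.8 kcal/mol; without a class to go by, the estimate is the electronic reaction energy itself, give or take 2.8 kcal/mol. In this class by itself 153 steps are counted: a median correction of +1.3 kcal/mol, with four in five from +0.9 kcal/mol to +1.9 kcal/mol; this step lies inside that range. The reaction energy in free energy of a further step of this class is estimated by its electronic reaction energy plus 1.3 kcal/mol, the margin being 0.6 kcal/mol, that range's farthest reach from its median; both margins are on the correction between the two kinds of energy, neither on the level's own error. On this step the coarser rule adds nothing: 9.8 kcal/mol against 11.2 kcal/mol computed, 1.4 kcal/mol apart, inside the coarser rule's margin of 2.8 kcal/mol. With the class's median instead, 9.8 kcal/mol plus 1.3 kcal/mol makes 11.1 kcal/mol, 0.1 kcal/mol away from the computed 11.2 kcal/mol, inside the class's margin of 0.6 kcal/mol; of the two the class's rule lands nearer.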